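In `COC(=O)c1ccc([C:9](=O)[O:8]/[CH:3]=[N:6]/C)cc1>>COC(=O)c1ccc([C:9](=O)[N:6](C)[CH:3]=[O:8])cc1`, N6-C9 forms and O8-C9 breaks. The step drawn here, read from left to right, is a Mumm rearrangement. The left-hand molecule is built on a benzene ring with two carbonyl groups para to each other, and the right-hand molecule is an isomer of it with the same ring. One of those groups is a methyl ester. The other has C9 as its carbonyl carbon. On the left, C9 is joined to a ring carbon, to its own carbonyl oxygen and, by a single bond, to O8. O8 has a single bond onward to C3. C3 bears one hydrogen and a double bond to N6. N6 bears a methyl group and no hydrogen. On the right, C9 has passed from O8 to N6, taking its ring carbon and its carbonyl oxygen with it. C3-N6 drops to a single bond. C3-O8 rises to a double bond. C3 is now a formyl carbon, bearing its hydrogen, the double bond to O8 and the single bond to N6. N6 now has three carbons on it: the methyl carbon, C9 and C3. The right-hand molecule is an imide, with the two acyl carbons C9 and C3 on one nitrogen. Neither side carries a formal charge. The energies are electronic, in the gas phase; by reaction energy is meant the difference between the reactant and the product, each at its lowest located minimum; the two levels differ in how the energy is computed, not in the structures: the geometries are those of B3LYP-D3(BJ)/def2-SVP. This step's reaction energy reads -19.5 kcal/mol at B3LYP-D3(BJ)/def2-SVP and -18.7 kcal/mol at B3LYP-D3(BJ)/def2-TZVP; the shift is +0.8 kcal/mol. Among the 147 steps counted for this class, the median shift is +2.1 kcal/mol, with eight of ten between +1.2 kcal/mol and +2.8 kcal/mol; among those counted, this step lies under that span. With a further step of this class in hand, its reaction energy at B3LYP-D3(BJ)/def2-SVP plus 2.1 kcal/mol stands for the one at B3LYP-D3(BJ)/def2-TZVP, usually to within 0.9 kcal/mol, that span's farthest reach from its median; what the margin covers is the shift's spread among the counted steps, not the error of either level. On this step: -19.5 kcal/mol plus 2.1 kcal/mol gives -17.4 kcal/mol, against -18.7 kcal/mol at B3LYP-D3(BJ)/def2-TZVP; the difference, 1.3 kcal/mol, is outside the margin.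

How often such an estimate holds was counted on some computed cases of the class; for further cases it may hold less often.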